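Start with what is drawn in `[CH2:8]=[CH:1][CH2:7][O:9][CH-:3][c:4]1ccc(C)cc1`. C3 carries the negative charge, one hydrogen, the para-tolyl ring through C4, and O9. O9 is joined to an allyl group: C7 is its methylene carbon, C1 its middle carbon and C8 the terminal alkene carbon. The drawn product is `[CH2:7]=[CH:1][CH2:8][C@H:3]([O-:9])[c:4]1ccc(C)cc1`, where O9 carries the charge and C3 has become a stereocentre. Getting there takes one new bond and one broken bond: the C8-C3 bond forms and the C7-O9 bond breaks. C1-C7 rises to a double bond, and C8-C1 drops to a single bond.

From the structures one would expect the ring to spread the charge at C3 and blunt the carbanion, which should push the barrier up. The forecaster reasoned that charge shared over carbon and oxygen at the saddle point should make the climb easy for a free anion. The forecaster argued that the carbon-carbon bond gained should be worth more than the carbon-oxygen bond lost. It expected an alkoxide to be a comfortable home for the charge. It reasoned that the lost benzylic delocalization should temper this, but the step should still run strongly downhill.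

To put figures on the climb, energies are given in electronic energy at ωB97M-V/def2-TZVP//B3LYP-D3(BJ)/def2-SVP in the gas phase, unless something else is named, and a barrier is counted from the reactant at its lowest located minimum. For the bare electronic energy the calculation finds a barrier of 10.6 kcal/mol in electronic energy above the reactant at its lowest located minimum at ωB97M-V/def2-TZVP//B3LYP-D3(BJ)/def2-SVP in the gas phase. The blind forecast of 13.0 kcal/mol for the barrier in electronic energy above the reactant at its lowest located minimum at ωB97M-V/def2-TZVP//B3LYP-D3(BJ)/def2-SVP in the gas phase came out 2.4 kcal/mol too high.

A chemist planning a reaction may ask which kind of energy to quote. With zero-point energy included, the saddle point stands at a barrier of 9.6 kcal/mol in electronic energy with zero-point energy above the reactant at its lowest located minimum at ωB97M-V/def2-TZVP//B3LYP-D3(BJ)/def2-SVP in the gas phase. Enthalpy comes next, with a barrier of 9.4 kcal/mol in enthalpy above the reactant at its lowest located minimum at ωB97M-V/def2-TZVP//B3LYP-D3(BJ)/def2-SVP in the gas phase. The harmonic free energy gives a barrier of 9.8 kcal/mol in free energy (harmonic, 1 atm) above the reactant at its lowest located minimum at ωB97M-V/def2-TZVP//B3LYP-D3(BJ)/def2-SVP in the gas phase. Taken at the other standard state, it gives a barrier of 9.8 kcal/mol in free energy (harmonic, 1 M) above the reactant at its lowest located minimum at ωB97M-V/def2-TZVP//B3LYP-D3(BJ)/def2-SVP in the gas phase.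

The treatment of low modes after Grimme gives each vibration an entropy between that of a harmonic oscillator and that of a free rotor, the softer the vibration the closer to the rotor, while zero-point energy and enthalpy stay harmonic. With that treatment the calculation has a barrier of 9.8 kcal/mol in free energy (low modes after Grimme, 1 atm) above the reactant at its lowest located minimum at ωB97M-V/def2-TZVP//B3LYP-D3(BJ)/def2-SVP in the gas phase. Switching the standard state as well gives a barrier of 9.8 kcal/mol in free energy (low modes after Grimme, 1 M) above the reactant at its lowest located minimum at ωB97M-V/def2-TZVP//B3LYP-D3(BJ)/def2-SVP in the gas phase.

All these counts begin at the reactant's lowest minimum. The path also has a minimum at its reactant end, and counting from that point the calculation has a barrier of 8.1 kcal/mol in electronic energy above the minimum at the reactant end of the path at ωB97M-V/def2-TZVP//B3LYP-D3(BJ)/def2-SVP in the gas phase.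

Last comes the step as a whole, for which the calculation has a -27.4 kcal/mol reaction energy in electronic energy between the separate, relaxed molecules of the two sides at ωB97M-V/def2-TZVP//B3LYP-D3(BJ)/def2-SVP in the gas phase. The blind forecast of -28.0 kcal/mol for the reaction energy in electronic energy between the separate, relaxed molecules of the two sides at ωB97M-V/def2-TZVP//B3LYP-D3(BJ)/def2-SVP in the gas phase came out 0.6 kcal/mol too low, which counts as a hit.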